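What does this step do to its atoms, read straight from the drawing?

Let us begin with what sits on the reacting atoms in `[CH:8]#[N+:4][NH-:5].CCC[CH:2]=[CH2:3]>>CCC[C@@H:2]1[NH:5][N:4]=[CH:8][CH2:3]1`. As drawn, from left to right, this step is a 1,3-dipolar cycloaddition of a nitrile imine to an alkene. On the left, the nitrile imine is a chain of three heavy atoms: C8 carries one hydrogen and a triple bond to N4, N4 carries the formal positive charge, and N5 carries one hydrogen and the formal negative charge. Its partner is a terminal alkene: C3 is a methylene end, and C2 bears one hydrogen and a propyl chain. On the right stands one neutral molecule, a five-membered ring of C2, N5, N4, C8 and C3, with the propyl chain on C2, a stereocentre as drawn. Two bonds are new: C8-C3 and N5-C2. C3-C2 drops to a single bond, and C8-N4 drops to a double bond. The formal charges on N4 and N5 are gone.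

Each reaction energy is taken between the separate, relaxed molecules of the two sides; the two levels differ in how the energy is computed, not in the structures: the geometries are those of B3LYP-D3(BJ)/def2-SVP; the comparison is of electronic energies in the gas phase. This step's reaction energy reads -59.3 kcal/mol at B3LYP/def2-SVP and -63.9 kcal/mol at B3LYP-D3(BJ)/def2-SVP; the shift is -4.6 kcal/mol. For this class (323 counted steps), the shift has its median at -7.1 kcal/mol; -9.2 kcal/mol to -5.6 kcal/mol holds eight of ten; among those counted, this step lies over that span. As to a further step of the class, its reaction energy at B3LYP/def2-SVP less 7.1 kcal/mol stands for the one at B3LYP-D3(BJ)/def2-SVP; 2.1 kcal/mol is the margin (how far that span reaches from its median); what the margin covers is the shift's spread among the counted steps, not the error of either level. On this step: -59.3 kcal/mol less 7.1 kcal/mol gives -66.4 kcal/mol, where B3LYP-D3(BJ)/def2-SVP gives -63.9 kcal/mol; the two values lie 2.5 kcal/mol apart, outside the margin.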